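In the nitrile ylide `c1ccc([C:5]#[N+:3][CH2-:7])cc1` a phenyl group sits on C5, which is triply bonded to N3. N3 carries the formal positive charge, and the methylene end C7, singly bonded to N3, carries the formal negative charge. In the alkyne `FC(F)(F)C[C:1]#[CH:4]` a methylene group bearing a trifluoromethyl group sits on C1, and C4, at the other end of the triple bond, carries one hydrogen. The reaction as drawn is `c1ccc([C:5]#[N+:3][CH2-:7])cc1.FC(F)(F)C[C:1]#[CH:4]>>FC(F)(F)C[C:1]1=[CH:4][CH2:7][N:3]=[C:5]1c1ccccc1`. As drawn, from left to right, this step is a 1,3-dipolar cycloaddition of a nitrile ylide to an alkyne. C5 and C7 are the two ends of the ylide that take up the alkyne, and C1 and C4 are the alkyne carbons that receive them. Two bonds form: C5-C1 joins the phenyl-bearing carbon to the substituted alkyne carbon, and C7-C4 joins the methylene end to the alkyne carbon that carries hydrogen. C1-C4, a triple bond in the alkyne, is a double bond in the product, and the carbon-nitrogen triple bond of the ylide is a double bond there too. New in the product is a five-membered ring of four carbons and one nitrogen, made up of C1, C4, C7, N3 and C5. In this ring C5 bears the phenyl group, C1 the methylene group with its trifluoromethyl group, C4 one hydrogen and C7 two hydrogens, and no atom carries a formal charge. The two barriers told here count from the separated molecules; in this class two molecules meet at the saddle point; all at B3LYP-D3(BJ)/def2-SVP in the gas phase, the geometries and harmonic frequencies too. The zero-point energy is the vibrational energy left at absolute zero; the saddle point's share less the starting point's is added to the electronic barrier. For this step the calculation gives 4.2 kcal/mol in electronic energy and 4.9 kcal/mol with zero-point energy: its correction is +0.7 kcal/mol. Over 167 counted steps of the class: a median correction of +0.9 kcal/mol, +0.5 kcal/mol to +1.2 kcal/mol for four in five; this step's correction lies inside that range. An estimate for a further step of the class: its electronic barrier and 0.9 kcal/mol on top, give or take 0.4 kcal/mol; at least four counted steps in five bear that out. The rule's answer for this step is 5.1 kcal/mol, the calculated barrier 4.9 kcal/mol; they part by 0.2 kcal/mol: inside the margin.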